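`FC(F)(F)/[CH:6]=[CH:3]/[CH:9]=[CH2:5].C1CC1[CH:7]=[O:8]`

Two bonds have to be made here, C5-C7 and C6-O8. The diene `[CH2:5]=[CH:9]/[CH:3]=[CH:6]/C(F)(F)F` offers its methylene end C5 and, at the other end, C6, the carbon that bears the trifluoromethyl group. The aldehyde `[O:8]=[CH:7]C1CC1` offers C7, which carries the cyclopropyl ring, and O8. Inside the diene, C5-C9 drops to a single bond and C3-C6 drops to a single bond, while C9-C3 rises to a double bond. In the aldehyde, C7-O8 drops to a single bond. The product `FC(F)(F)[C@H]1C=CC[C@@H](C2CC2)O1` is a six-membered ring holding one oxygen and one double bond, with the trifluoromethyl group and the cyclopropyl group on the two carbons next to that oxygen. At the saddle point the reacting atoms form a ring of six atoms, and its shape is endo. The saddle point and the minima on both sides were optimised at B3LYP-D3(BJ)/def2-SVP in the gas phase; every other level is a single point on those structures.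

A chemist who meets a barrier in a paper meets it at some level. How high is the barrier for this cycloaddition, and how much does the number depend on the level that is chosen? How much energy does the ring closure give back? For what comes next, energies are given in electronic energy at B3LYP-D3(BJ)/def2-SVP in the gas phase, unless something else is named, and a barrier is counted from the separated molecules.

The shifts come before the barriers themselves. Keeping the method and exchanging the basis set, going from B3LYP-D3(BJ)/def2-SVP to B3LYP-D3(BJ)/6-31G(d)//B3LYP-D3(BJ)/def2-SVP, in electronic energy in the gas phase, moves the barrier, counted from the separated molecules, by 0.3 kcal/mol, which counts as about the same. With the starting basis set kept, going from B3LYP-D3(BJ)/def2-SVP to PBE0-D3(BJ)/def2-SVP//B3LYP-D3(BJ)/def2-SVP, in electronic energy in the gas phase, lowers the barrier, counted from the separated molecules, by 2.5 kcal/mol. Next, going from B3LYP-D3(BJ)/def2-SVP to M06-2X/def2-TZVP//B3LYP-D3(BJ)/def2-SVP, in electronic energy in the gas phase, raises the barrier, counted from the separated molecules, by 4.8 kcal/mol. Then come two related levels: going from B3LYP-D3(BJ)/def2-SVP to ωB97X-D/def2-TZVP//B3LYP-D3(BJ)/def2-SVP, in electronic energy in the gas phase, raises the barrier, counted from the separated molecules, by 6.2 kcal/mol. For the other of the pair, going from B3LYP-D3(BJ)/def2-SVP to ωB97M-V/def2-TZVP//B3LYP-D3(BJ)/def2-SVP, in electronic energy in the gas phase, raises the barrier, counted from the separated molecules, by 4.7 kcal/mol.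

Now the barriers. At the geometry's own level the calculation finds a barrier in electronic energy above the separated molecules at B3LYP-D3(BJ)/def2-SVP in the gas phase that comes to 25.4 kcal/mol. The single points then yield a barrier in electronic energy above the separated molecules at B3LYP-D3(BJ)/6-31G(d)//B3LYP-D3(BJ)/def2-SVP in the gas phase that comes to 25.0 kcal/mol. After that comes a barrier in electronic energy above the separated molecules at PBE0-D3(BJ)/def2-SVP//B3LYP-D3(BJ)/def2-SVP in the gas phase that comes to 22.9 kcal/mol. The next single point has a barrier in electronic energy above the separated molecules at M06-2X/def2-TZVP//B3LYP-D3(BJ)/def2-SVP in the gas phase that comes to 30.2 kcal/mol. The following one returns a barrier in electronic energy above the separated molecules at ωB97X-D/def2-TZVP//B3LYP-D3(BJ)/def2-SVP in the gas phase that comes to 31.6 kcal/mol. The series closes with a barrier in electronic energy above the separated molecules at ωB97M-V/def2-TZVP//B3LYP-D3(BJ)/def2-SVP in the gas phase that comes to 30.1 kcal/mol.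

As for the energy of the ring closure, the geometry's own level has a -22.6 kcal/mol reaction energy in electronic energy between the separate, relaxed molecules of the two sides at B3LYP-D3(BJ)/def2-SVP in the gas phase. Computed on the same structures is a -21.9 kcal/mol reaction energy in electronic energy between the separate, relaxed molecules of the two sides at B3LYP-D3(BJ)/6-31G(d)//B3LYP-D3(BJ)/def2-SVP in the gas phase. Then there is a -31.3 kcal/mol reaction energy in electronic energy between the separate, relaxed molecules of the two sides at PBE0-D3(BJ)/def2-SVP//B3LYP-D3(BJ)/def2-SVP in the gas phase. The next entry is a -24.7 kcal/mol reaction energy in electronic energy between the separate, relaxed molecules of the two sides at M06-2X/def2-TZVP//B3LYP-D3(BJ)/def2-SVP in the gas phase. It is followed by a -22.9 kcal/mol reaction energy in electronic energy between the separate, relaxed molecules of the two sides at ωB97X-D/def2-TZVP//B3LYP-D3(BJ)/def2-SVP in the gas phase. The remaining single point comes out as a -24.8 kcal/mol reaction energy in electronic energy between the separate, relaxed molecules of the two sides at ωB97M-V/def2-TZVP//B3LYP-D3(BJ)/def2-SVP in the gas phase.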